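You start with the bonds that have to be made and broken, so look at the drawing: `C[C@@H:8]([CH3:5])[Se@@:7](c1ccc(F)cc1)=[O:1]>>C[CH:8]=[CH2:5].Fc1ccc([Se:7][OH:1])cc1`. As drawn, from left to right, this step is a selenoxide syn elimination. H5-O1 is the one bond to be made, and H5-C5 and C8-Se7 are the two to be broken. What is the reactant? Se7 has three partners: C8 of an isopropyl group, a benzene ring with fluorine para to the selenium, and O1, drawn with a double bond. What sits at the two carbons? C8 carries its own hydrogen, a methyl group and C5, and C5 is the other methyl carbon of the isopropyl group, the one that holds H5. H5 passes from C5 to O1. C8 leaves Se7. C5-C8 rises to a double bond, and these two carbons appear in propene, with the unlabelled methyl group on C8. What stands on the other side of the arrow? In the other product, Se7 is bonded to the fluorinated ring and, by a single bond, to O1, and O1 bears the former H5. A barrier is counted from the reactant at its lowest located minimum; one level serves throughout, B3LYP-D3(BJ)/def2-SVP, and the energies are electronic; the geometries are those optimised in the gas phase, and a solvent model enters by single-point energies on them. From the gas phase to a conductor-like polarizable continuum model of acetonitrile this step's barrier goes from 17.9 kcal/mol to 20.2 kcal/mol; the shift with the change of medium is +2.3 kcal/mol. With 134 steps of this class counted, this change of medium moves the barrier by +2.1 kcal/mol in the median; +0.8 kcal/mol to +3.0 kcal/mol covers eight of ten steps; this step belongs to those counted and lies within that span. As for a further step of this class, its barrier in the gas phase plus 2.1 kcal/mol stands for the one in the conductor-like model of acetonitrile, the margin being 1.3 kcal/mol, the span's greatest distance from the median; the margin takes up the spread of the shift: how near a continuum model comes to a real solvent is another matter; with 1.3 kcal/mol of margin on 2.1 kcal/mol, eight cases of ten share the sign of the shift, while its size runs from +0.8 kcal/mol to +3.0 kcal/mol. Taking this step as the case, 17.9 kcal/mol plus 2.1 kcal/mol is 20.0 kcal/mol, and the calculation in the conductor-like model of acetonitrile has 20.2 kcal/mol; the two lie 0.2 kcal/mol apart, inside the margin; the barrier in the gas phase, left as it is, lies 2.3 kcal/mol from the value computed in the conductor-like model of acetonitrile. On the same geometries the more reliable ωB97M-V/def2-TZVP gives this step a gas-phase barrier of 25.8 kcal/mol.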